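Notes to self on `C[C:6]1=[CH:1]C[CH:9]=[CH:5]1.N#C[C:7]#[CH:8]>>C[C:6]1=[CH:5][C@H:9]2C[C@@H:1]1[CH:8]=[C:7]2C#N`. Start with what sits where. The diene `C[C:6]1=[CH:1]C[CH:9]=[CH:5]1` is a five-membered ring whose diene ends are C1 and C9, with C6 and C5 inside. The methyl group stands on C6, next to C1. The alkyne `[CH:8]#[C:7]C#N` carries its cyano group on C7, while C8 bears only a hydrogen. C1-C8 forms and C9-C7 forms. C6-C5 rises to a double bond, while C1-C6 and C5-C9 each become single as drawn and C7-C8 drops from a triple to a double bond. At the transition state the reacting atoms make a ring of six atoms, and the product is `CC1=C[C@H]2C[C@@H]1C=C2C#N`.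

What would one expect with no numbers at hand? The forecaster reasoned that the ring locks the diene in the geometry needed for reaction. It reasoned that the cyano group lowers the frontier orbitals of the alkyne and polarises the triple bond toward C8. The forecaster judged the given pairing of ends to be the electronically matched one, which should keep the climb on the low side. Alkynes were expected to react a bit less readily than comparable alkenes, but the forecaster thought the other two features would compensate. For the reaction energy the forecaster argued that pi bonds are traded for sigma bonds, so a strongly negative value was expected.

Convention before any energy: unless something else is named, an energy here is an electronic energy at ωB97M-V/def2-TZVP on geometries from B3LYP-D3(BJ)/def2-SVP in the gas phase, and a barrier is counted from the separated molecules. For this saddle point the calculation gives a 15.7 kcal/mol barrier in electronic energy above the separated molecules at ωB97M-V/def2-TZVP//B3LYP-D3(BJ)/def2-SVP in the gas phase. On that height: the blind forecast of 13.0 kcal/mol for the barrier in electronic energy above the separated molecules at ωB97M-V/def2-TZVP//B3LYP-D3(BJ)/def2-SVP in the gas phase was 2.7 kcal/mol too low. The two sides of the equation are separated by a reaction energy in electronic energy between the separate, relaxed molecules of the two sides at ωB97M-V/def2-TZVP//B3LYP-D3(BJ)/def2-SVP in the gas phase that comes to -41.3 kcal/mol. The blind forecast of -37.0 kcal/mol for the reaction energy in electronic energy between the separate, relaxed molecules of the two sides at ωB97M-V/def2-TZVP//B3LYP-D3(BJ)/def2-SVP in the gas phase was 4.3 kcal/mol too high.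

Now the starting point of the count. With the other zero the same saddle point has a 19.3 kcal/mol barrier in electronic energy above the complex of the two partners at ωB97M-V/def2-TZVP//B3LYP-D3(BJ)/def2-SVP in the gas phase. At the geometry's own level, counted from the complex of the two partners the barrier in electronic energy at B3LYP-D3(BJ)/def2-SVP in the gas phase is 4.8 kcal/mol higher than counted from the separated molecules. Keep basis-set superposition in mind: with a double-zeta basis, partners that sit close use each other's basis functions, so the complex and the saddle point both come out a few kcal/mol too low relative to the separated molecules.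

Then the level of theory, geometries untouched: with the saddle point and the minima on both sides kept as optimised at B3LYP-D3(BJ)/def2-SVP, the barrier in electronic energy above the separated molecules in the gas phase comes to 9.5 kcal/mol at B3LYP-D3(BJ)/def2-SVP, 14.0 kcal/mol at M06-2X/6-311+G(d,p), 15.5 kcal/mol at M06-2X/def2-TZVP, 16.3 kcal/mol at ωB97X-D/def2-TZVP and 15.7 kcal/mol at ωB97M-V/def2-TZVP. As shifts, set against B3LYP-D3(BJ)/def2-SVP, M06-2X/6-311+G(d,p)//B3LYP-D3(BJ)/def2-SVP raises the barrier, counted from the separated molecules, by 4.5 kcal/mol, both in electronic energy in the gas phase. With the same functional in the other basis, set against B3LYP-D3(BJ)/def2-SVP, M06-2X/def2-TZVP//B3LYP-D3(BJ)/def2-SVP raises the barrier, counted from the separated molecules, by 6.0 kcal/mol, both in electronic energy in the gas phase. Finally, set against B3LYP-D3(BJ)/def2-SVP, ωB97X-D/def2-TZVP//B3LYP-D3(BJ)/def2-SVP raises the barrier, counted from the separated molecules, by 6.8 kcal/mol, both in electronic energy in the gas phase.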